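`O[C:1](=[O:9])[CH2:8][N:3](O)[NH2:6]`

A: Start with the ring of atoms in which the bonds change: H6, N6, N3, C8, C1 and O9, six atoms closed at the saddle point. The reactant is `NN(O)CC(=O)O`, or with labels `O[C:1](=[O:9])[CH2:8][N:3](O)[NH2:6]`.
B: Read it out for me. What sits where?
A: C1 is the carboxyl carbon and O9 its carbonyl oxygen. C8 is the methylene carbon between C1 and N3. N3 bears a hydroxyl group and the terminal amino nitrogen N6, and H6 is one of the hydrogens on N6.
B: And the changes?
A: O9-H6 forms. N6-H6 breaks, and C8-N3 breaks. In the drawn structures N3-N6 rises to a double bond, C8-C1 rises to a double bond, and C1-O9 drops to a single bond. The molecule splits into `C=C(O)O` and `[H]/N=N\O`.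
B: Two fragments from one molecule, then, with one hydrogen passed across. How high is the saddle point, and how does the number depend on the level that is named with it?
A: A convention before any energy: unless something else is named, an energy here is an electronic energy at B3LYP-D3(BJ)/def2-SVP in the gas phase, and a barrier is counted from the minimum at the reactant end of the path. All structures were optimised at that level, and every other level is a single point on them.
B: Then the geometry's own level to begin with.
A: For the climb the calculation finds a 36.7 kcal/mol barrier in electronic energy above the minimum at the reactant end of the path at B3LYP-D3(BJ)/def2-SVP in the gas phase. Across the whole step it has a reaction energy of 17.6 kcal/mol in electronic energy between the minima at the two ends of the path at B3LYP-D3(BJ)/def2-SVP in the gas phase.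
B: Next the level whose name differs only by the missing correction term. What does it return?
A: There the step has a 36.8 kcal/mol barrier in electronic energy above the minimum at the reactant end of the path at B3LYP/def2-SVP//B3LYP-D3(BJ)/def2-SVP in the gas phase. As for the shift, in electronic energy in the gas phase, the change from B3LYP-D3(BJ)/def2-SVP to B3LYP/def2-SVP//B3LYP-D3(BJ)/def2-SVP moves the barrier, counted from the minimum at the reactant end of the path, by 0.1 kcal/mol, which counts as about the same. The two ends of the path are separated by a reaction energy of 15.5 kcal/mol in electronic energy between the minima at the two ends of the path at B3LYP/def2-SVP//B3LYP-D3(BJ)/def2-SVP in the gas phase.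
B: And the third level?
A: Its single points yield a 46.9 kcal/mol barrier in electronic energy above the minimum at the reactant end of the path at ωB97M-V/def2-TZVP//B3LYP-D3(BJ)/def2-SVP in the gas phase. Between the ends it has a reaction energy of 18.2 kcal/mol in electronic energy between the minima at the two ends of the path at ωB97M-V/def2-TZVP//B3LYP-D3(BJ)/def2-SVP in the gas phase.
B: What is the shift against the geometry's own level?
A: Computed on the same structures, in electronic energy in the gas phase, the change from B3LYP-D3(BJ)/def2-SVP to ωB97M-V/def2-TZVP//B3LYP-D3(BJ)/def2-SVP raises the barrier, counted from the minimum at the reactant end of the path, by 10.2 kcal/mol.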